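`C[Si](C)(C)c1cc[c:1](-[c:6]2[n:4][o:2][c:3](=O)[o:7]2)s1`

A: C1-N4 has to form, while C1-C6, N4-O2 and C3-O7 have to break. The step as drawn is `C[Si](C)(C)c1cc[c:1](-[c:6]2[n:4][o:2][c:3](=O)[o:7]2)s1>>C[Si](C)(C)c1cc[c:1]([N:4]=[C:6]=[O:7])s1.O=[C:3]=[O:2]`.

B: What holds those atoms in the reactant, `C[Si](C)(C)c1ccc(-c2noc(=O)o2)s1`?

A: A five-membered ring of C6, N4, O2, C3 and O7, with a carbonyl oxygen on C3. C6 carries the thiophene ring through C1, and the trimethylsilyl group stands on the other ring carbon next to sulfur.

B: And on the other side of the arrow?

A: In `C[Si](C)(C)c1cc[c:1]([N:4]=[C:6]=[O:7])s1` C1 is bonded to N4, and the chain N4, C6, O7 is the isocyanate group. The five-membered ring is gone. C3 keeps its carbonyl oxygen and leaves with O2 as `O=C=O`.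

B: So C1 has to go from C6 over to N4. Name the step.

A: The step drawn here, read from left to right, is a loss of carbon dioxide from a dioxazolone to an isocyanate (the Lossen type).

B: What is open is how high the barrier stands, where the transition state lies, and whether the bonds change together or one after the other. On what footing do we count?

A: Energies are given in electronic energy at B3LYP-D3(BJ)/def2-SVP in the gas phase and a barrier is counted from the minimum at the reactant end of the path, unless something else is named. Also, bond orders are Wiberg bond orders in the IAO basis and charges are IAO charges.

B: Show me the bonds around N4, C1-N4 and N4-O2, and then C3-O7.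

A: In the calculation, 2% of the way along the stretch of the path in which the bonds change, the electronic energy at B3LYP-D3(BJ)/def2-SVP in the gas phase lies 10.8 kcal/mol above the minimum at the reactant end of the path; C1-N4 measures 2.37 Å (bond order 0.02), C1-C6 measures 1.48 Å (1.02), N4-O2 measures 1.48 Å (0.94), C3-O7 measures 1.51 Å (0.84).

B: Where does the transition state lie?

A: The transition state comes at 33% of the stretch of the path in which the bonds change.

B: How high is it?

A: The computed path has a 40.0 kcal/mol barrier at B3LYP-D3(BJ)/def2-SVP in the gas phase, in electronic energy, above the minimum at the reactant end of the path. Beside it stands a 43.6 kcal/mol barrier at ωB97M-V/def2-TZVP//B3LYP-D3(BJ)/def2-SVP in the gas phase, in electronic energy, above the minimum at the reactant end of the path.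

B: Do the bonds change together or one after the other?

A: Along the path N4-O2 changes before C1-N4, and along the path C3-O7 changes before C1-C6. Along the path the bonds change in one stage.

B: And by the bond orders, is that transition state early or late?

A: Early or late is judged here by the bond orders: on average the four forming and breaking bonds have come 44% of their way at the transition state (early under 40%, late over 60%), which makes it central; the place on the way, in per cent of the stretch, is a second measure.

B: Which bonds lead at the transition state?

A: At the transition state, C1-C6 is less advanced than N4-O2, and at the transition state, C1-N4 is less advanced than C3-O7.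

B: Now turn to C1, between C6 and N4.

A: Beyond the saddle point, 50% of the way along the stretch of the path in which the bonds change, the electronic energy at B3LYP-D3(BJ)/def2-SVP in the gas phase lies 32.1 kcal/mol above the minimum at the reactant end of the path; C1-N4 measures 1.88 Å (bond order 0.46), C1-C6 measures 1.54 Å (0.76), N4-O2 measures 2.23 Å (0.07), C3-O7 measures 2.27 Å (0.09). The path goes on beyond the point at 50% of that stretch: the energy there is still 76.0 kcal/mol above the minimum at the product end of the path. The step has a reaction energy of -43.9 kcal/mol at B3LYP-D3(BJ)/def2-SVP in the gas phase, in electronic energy, between the minima at the two ends of the path.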